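At the reactant end of the path the two partners stand as drawn, and every bond is still the one on the left of this reaction: `[N-:3]=[N+:7]=[N-:4].C[CH:1](C)[N+:2](C)(C)C>>C[CH:1](C)[N:3]=[N+:7]=[N-:4].C[N:2](C)C`. The anion is a chain of three nitrogen atoms, with N7 in the middle bearing a formal plus charge, and N3 and N4 at the ends each bearing a formal minus charge. The cation has its formal plus charge on N2, which is bonded to four carbon atoms: three methyl groups and C1. C1 carries one hydrogen and two methyl groups besides. On the right of the reaction, N3 is bonded to C1, and N2 stands apart as a neutral amine with its three methyl groups.

As drawn, from left to right, this step is a bimolecular nucleophilic substitution at an onium salt by an anion.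

Two bonds are drawn to change: N3-C1 forms and C1-N2 breaks. Both share C1, the carbon that trades N2 for N3. Three things are open, each taken in turn: where the transition state lies, how high it stands, and in what order the two bonds change.

Two conventions apply from here on. What follows is electronic energy at B3LYP-D3(BJ)/ma-def2-SVP (with p functions on hydrogen) in a conductor-like polarizable continuum model of acetonitrile, with each barrier counted from the complex of the two partners, wherever nothing else is named; the geometries were optimised in that medium too. The bond orders are of Wiberg's kind, in the IAO basis.

The atoms to watch are C1 and the two nitrogen atoms N3 and N2. How do N3-C1 and C1-N2 stand at the start of the stretch in which they change? 1% into the stretch of the path in which the bonds change, the electronic energy at B3LYP-D3(BJ)/ma-def2-SVP (with p functions on hydrogen) in a conductor-like polarizable continuum model of acetonitrile stands at 11.9 kcal/mol above the complex of the two partners; N3-C1 is 2.76 Å long (bond order 0.01), C1-N2 is 1.73 Å long (0.80).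

The path runs in one stage. The next stop is its transition state. Where on the path does it lie? Early or late is judged here by the bond orders: on average the two forming and breaking bonds have come 49% of their way at the transition state (early under 40%, late over 60%), which makes it central; the place on the way, in per cent of the stretch, is a second measure. On the stretch itself, 52% of the stretch of the path in which the bonds change lies before the transition state.

How high does the transition state stand? The calculation puts the climb at a 31.3 kcal/mol barrier in electronic energy above the complex of the two partners at B3LYP-D3(BJ)/ma-def2-SVP (with p functions on hydrogen) in a conductor-like polarizable continuum model of acetonitrile. Beside that climb stands a 35.6 kcal/mol barrier in electronic energy above the complex of the two partners at ωB97M-V/def2-TZVP//B3LYP-D3(BJ)/ma-def2-SVP (with p functions on hydrogen) in a conductor-like polarizable continuum model of acetonitrile.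

Now the two bonds at C1. Do they change together or one after the other? Along the path C1-N2 changes before N3-C1. In numbers, C1-N2 reaches half of its change at 39% of the stretch of the path in which the bonds change, and N3-C1 reaches half of its change at 66% of that stretch.

One more look at N3-C1 and C1-N2 remains. How do they stand beyond the transition state? 74% into the stretch of the path in which the bonds change, the electronic energy at B3LYP-D3(BJ)/ma-def2-SVP (with p functions on hydrogen) in a conductor-like polarizable continuum model of acetonitrile stands at 26.2 kcal/mol above the complex of the two partners; N3-C1 is 1.92 Å long (bond order 0.56), C1-N2 is 2.54 Å long (0.10).

At 74% of that stretch the path is not yet at its end: the energy there lies 21.3 kcal/mol above the minimum at the product end of the path.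

The calculation gives a 4.9 kcal/mol reaction energy in electronic energy between the minima at the two ends of the path at B3LYP-D3(BJ)/ma-def2-SVP (with p functions on hydrogen) in a conductor-like polarizable continuum model of acetonitrile.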